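`C/[N:3]=[CH:5]\O.N/[N:1]=[CH:4]/N`

Groups come first. In one molecule C5 carries a hydroxyl group and a hydrogen, and it is doubly bonded to N3. N3 carries a methyl group. In the other molecule C4 carries an amino group and a hydrogen, and it is doubly bonded to N1. N1 carries an amino group too. So each molecule brings one carbon-nitrogen double bond. Here is the reaction as drawn: `C/[N:3]=[CH:5]\O.N/[N:1]=[CH:4]/N>>C[N:3]1[C@@H:5](O)[N:1](N)[C@@H:4]1N`. I read the product ring off the labels: N3, C5, N1, C4, four atoms. Two new bonds close it, C5-N1 and N3-C4. C5-N3 drops to a single bond. C4-N1 drops to a single bond. The hydroxyl group stays on C5. The amino groups stay on N1 and C4. The methyl group stays on N3.

What should happen? From the structures one would expect a hard closure, since two double bonds joined across four atoms should be electronically disfavored. The forecaster reasoned that C5 would be the electrophilic site. It reasoned that the amino group on N1 would make N1 a good nucleophile. So N1 should attack C5 first, and N3 should only then swing onto C4. The forecaster pictured a single transition state at that first bond formation. It expected a path in two stages. It judged that the transition state would be central. It guessed a figure for the barrier as well.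

I take the path now, from the reactant end. I need the conventions. Barriers are counted from the complex of the two partners; unless something else is named they are given in electronic energy, in the gas phase, at B3LYP-D3(BJ)/def2-SVP. By bond order is meant the Wiberg bond order in the IAO basis, by charge the IAO charge. I watch the pair C5-N1 and N3-C4: at 25% of the stretch of the path in which the bonds change the electronic energy at B3LYP-D3(BJ)/def2-SVP in the gas phase is 55.9 kcal/mol above the complex of the two partners, with C5-N1 at 2.00 Å (bond order 0.20), N3-C4 at 2.20 Å (0.11).

Where does the transition state lie? The transition state comes at 41% of the stretch of the path in which the bonds change. How high is it? The transition state carries a barrier of 63.1 kcal/mol in electronic energy above the complex of the two partners at B3LYP-D3(BJ)/def2-SVP in the gas phase. Right beside it stands a barrier of 61.7 kcal/mol in electronic energy above the complex of the two partners at ωB97M-V/def2-TZVP//B3LYP-D3(BJ)/def2-SVP in the gas phase. On that height, the blind forecast of 32.0 kcal/mol for the barrier in electronic energy above the complex of the two partners at B3LYP-D3(BJ)/def2-SVP in the gas phase was 31.1 kcal/mol too low. As for the position along the path, the blind forecast that the transition state would be central holds: judged by how far the bond changes have come, the transition state is central. Next, the sequence of the two new bonds: the forecast that C5-N1 would change before N3-C4 along the path has the numbers leaning in its favor: they put C5-N1 ahead, though not by enough on every measure for a firm call. The forecast that the path would run in two stages does not hold: the path has a single stage.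

I read on at C5-N1 and N3-C4: at 73% of the stretch of the path in which the bonds change the electronic energy at B3LYP-D3(BJ)/def2-SVP in the gas phase is 45.5 kcal/mol above the complex of the two partners, with C5-N1 at 1.61 Å (bond order 0.82), N3-C4 at 1.86 Å (0.70). At 73% of that stretch the path is not yet at its end: the energy there lies 34.5 kcal/mol above the minimum at the product end of the path. The calculation gives a reaction energy of 11.0 kcal/mol in electronic energy between the minima at the two ends of the path at B3LYP-D3(BJ)/def2-SVP in the gas phase.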